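`COC(C)(C)[C:8]#[CH:7].C[S:2][OH:9]`

The alkyne here is terminal. C7 carries a single hydrogen, and C8, its partner in the triple bond, carries a carbon that bears a methoxy group and two methyl groups. The other molecule is small: S2 carries a methyl group and is bonded to O9, and O9 carries H9. The reaction as drawn is `COC(C)(C)[C:8]#[CH:7].C[S:2][OH:9]>>COC(C)(C)[C:8](=[CH2:7])[S@@:2](C)=[O:9]`. The step drawn here, read from left to right, is a syn addition of a sulfenic acid to an alkyne over five centres, giving the vinyl sulfoxide.

Reading the two sides against each other settles what has to happen to the atoms. H9 leaves O9 and ends on C7, the terminal carbon, which then carries two hydrogens and is a methylene end. S2 ends on C8, the carbon that carries the group with the methoxy substituent. O9 stays on S2, so in the product S2 carries the methyl group, O9 and C8, and it is drawn with a defined configuration. C7-H9 and C8-S2 are the two new bonds, and O9-H9 is the one that breaks. The triple bond of the alkyne is drawn as a double bond in the product, and S2-O9 goes from a single to a double bond as drawn. What the drawing leaves open is where the saddle point lies, how high it stands, and how the bonds share out their change.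

The setting, unless another is named: electronic energy, B3LYP-D3(BJ)/def2-SVP, the gas phase, with a barrier measured from the complex of the two partners. Bond orders are Wiberg bond orders in the IAO basis. The path runs in one stage.

Where on that path does the transition state lie? The transition state is reached at 57% of the stretch of the path in which the bonds change. The atoms to look at there are H9 with its two partners O9 and C7, and S2 with C8: the point at 57% of the stretch of the path in which the bonds change has an electronic energy at B3LYP-D3(BJ)/def2-SVP in the gas phase of 12.3 kcal/mol above the complex of the two partners, with 1.57 Å for C7-H9 (bond order 0.27), 2.32 Å for C8-S2 (0.39), 1.09 Å for O9-H9 (0.60).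

How high is the barrier? The calculation gives a 12.3 kcal/mol barrier in electronic energy above the complex of the two partners at B3LYP-D3(BJ)/def2-SVP in the gas phase. Beside it stands a 15.6 kcal/mol barrier in electronic energy above the complex of the two partners at ωB97M-V/def2-TZVP//B3LYP-D3(BJ)/def2-SVP in the gas phase.

How do the three bonds compare at the transition state? At the transition state, C8-S2 is further along than C7-H9, and at the transition state, O9-H9 is less advanced than C8-S2. O9-H9 and C7-H9 are about equally far along at the transition state.

How far along are they there? At the transition state the three forming and breaking bonds stand, on average, at 34% of their change in bond order; under 40% counts as early and over 60% as late, so it is early; the per cent of the stretch measures something else, the place on the way.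

Do O9-H9 and C7-H9 change together or one after the other? Along the path O9-H9 and C7-H9 change together.

Where does each bond pass the midpoint of its change? C7-H9 reaches half of its change at 64% of the stretch of the path in which the bonds change, and O9-H9 reaches half of its change at 64% of that stretch. C8-S2 reaches half of its change at 59% of that stretch.

Attention then goes to C8-S2 and to H9 with C7 and O9: the point at 99% of the stretch of the path in which the bonds change has an electronic energy at B3LYP-D3(BJ)/def2-SVP in the gas phase of 14.1 kcal/mol below the complex of the two partners, with 1.10 Å for C7-H9 (bond order 0.88), 1.99 Å for C8-S2 (0.77), 1.94 Å for O9-H9 (0.05). The point at 99% of that stretch is not the path's end: its energy stands 6.0 kcal/mol above the minimum at the product end of the path. The step has a -20.1 kcal/mol reaction energy in electronic energy between the minima at the two ends of the path at B3LYP-D3(BJ)/def2-SVP in the gas phase.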